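Look at the ring of four atoms at the saddle point, the ring in which the bonds change: which atoms make it up? You can read them off the drawing: `C[C:9](C[N:5](N)[C:2](N)=O)=[O:6]>>C[C@:9]1([O:6][C:2](N)=O)C[N:5]1N`. What changes in this step is this: a carbon-nitrogen bond forms, a carbon-oxygen bond forms, a carbon-nitrogen bond breaks and a carbon-oxygen double bond becomes a single bond; the class of this step holds steps that start from one molecule, taken from two public data sets and computed anew, that share one pattern of such changes with it. Membership goes by the changing bonds and by which of them share an atom, not by what else the molecule bears; the largest member has 9 non-hydrogen atoms.

They are N5, C2, O6 and C9, taken in that order round the ring. What is the starting molecule? It is one open chain. C9 is a ketone carbon: it bears a methyl group, a double bond to O6, and a methylene group that leads to N5. N5 bears that methylene group, an amino group and C2. C2 is a carbonyl carbon with an amino group of its own, so N5 and C2 belong to a urea unit. How are the four atoms connected as drawn? N5 is bonded to C2 and O6 to C9, while C9 and N5 are linked through the methylene group, and C2 and O6 share no bond. N5-C9 forms, C2-O6 forms, N5-C2 breaks, and C9-O6 drops to a single bond. What is new in the product? An aziridine, a three-membered ring of N5, C9 and the methylene carbon, with the amino group on N5. C9 now bears the methyl group and O6 as well, and is a stereocentre. O6 links C9 to C2, which completes a carbamate group.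

The two barriers told here count from the minimum at the reactant end of the path; in this class one molecule passes through the saddle point; all at B3LYP-D3(BJ)/def2-SVP in the gas phase, the geometries and harmonic frequencies too. The zero-point energy is the vibrational energy left at absolute zero; the saddle point's share less the starting point's is added to the electronic barrier. For this step the calculation gives 64.8 kcal/mol in electronic energy and 63.2 kcal/mol with zero-point energy: its correction is -1.6 kcal/mol. -1.8 kcal/mol is the median correction over 104 of the class's steps, and -3.2 kcal/mol to -0.8 kcal/mol holds four in five of them; the step told here lies inside that range. Taking 1.8 kcal/mol off the electronic barrier of each of these steps gave the one with zero-point energy to within 1.4 kcal/mol in at least four cases in five: the margin to keep. 64.8 kcal/mol less 1.8 kcal/mol leaves 63.0 kcal/mol; computed: 63.2 kcal/mol; the gap, 0.2 kcal/mol, lies inside the margin.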